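Everything begins with one look at the two structures, `FC(F)(F)[C:9](=[NH:4])[O:8][CH2:1]/[CH:5]=[CH:7]/c1ccccc1Cl>>FC(F)(F)[C:9]([NH:4][C@H:7](c1ccccc1Cl)[CH:5]=[CH2:1])=[O:8]`. As drawn, from left to right, this step is a [3,3]-sigmatropic rearrangement of an allylic imidate to an amide (the Overman type). The forecaster reasoned that trading an imidate for an amide should pay strongly in energy. The forecaster pictured the imidate as eager to give up its carbon-nitrogen double bond for a carbonyl. The forecaster judged that the trifluoromethyl group should lower the product further by making the nitrogen lone pair less available.

Before any number arrives, the question is what the drawing itself fixes. N4-C7 forms and O8-C1 breaks. C9-O8 rises to a double bond and N4-C9 drops to a single bond. C1-C5 rises to a double bond and C5-C7 drops to a single bond. The drawing says nothing about how these changes are spread along the path, and that is where the forecaster had to reason.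

The forecaster concluded that so strong a driving force should place the transition state on the early side. The forecaster expected the breaking carbon-oxygen bond to be stretched only in part and the forming nitrogen-carbon bond to be still long. The forecaster argued that the aryl ring on C7 should stabilise a partial positive charge there as the carbon-oxygen bond began to break. A somewhat dissociative transition state would then be the result. For the height of the climb, the forecaster assumed that such an imidate would rearrange thermally at moderate temperatures without a catalyst, and that this should point to the barrier. The forecaster expected the ortho chlorine to add little to it.

Three things now have to be known: how high the climb is, how long the two bonds are at its top, and how far each of them has come.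

What follows is free energy (harmonic, 1 M) at ωB97M-V/def2-TZVP on geometries from B3LYP-D3(BJ)/def2-SVP in the gas phase, with each barrier counted from the reactant at its lowest located minimum, wherever nothing else is named. Is there a genuine saddle point to measure up to? The reacting atoms form a ring of six atoms in a chair, and the optimised structure has a single imaginary frequency of 348i cm-1. What separates the two ends of the path? For the whole step the calculation has a reaction energy that comes to -14.1 kcal/mol in free energy (harmonic, 1 M) between the reactant and the product, each at its lowest located minimum at ωB97M-V/def2-TZVP//B3LYP-D3(BJ)/def2-SVP in the gas phase. How high is the climb, and how much does the answer depend on the functional chosen? With the saddle point and the minima on both sides kept as optimised at B3LYP-D3(BJ)/def2-SVP, the barrier in free energy (harmonic, 1 M) above the reactant at its lowest located minimum in the gas phase comes to 30.2 kcal/mol at B3LYP-D3(BJ)/def2-SVP, 29.8 kcal/mol at B3LYP-D3(BJ)/def2-TZVP, 39.3 kcal/mol at M06-2X/def2-TZVP, 34.6 kcal/mol at PBE0-D3(BJ)/def2-TZVP and 36.5 kcal/mol at ωB97M-V/def2-TZVP. The blind forecast of 28.0 kcal/mol for the barrier in free energy (harmonic, 1 M) above the reactant at its lowest located minimum at ωB97M-V/def2-TZVP//B3LYP-D3(BJ)/def2-SVP in the gas phase turned out 8.5 kcal/mol too low.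

The distances come next, and each needs a yardstick from an end of the path. For the forming bond the yardstick is an N4-C7 distance of 1.47 Å at the product end of the path. The structure at the top of the climb has an N4-C7 distance of 2.25 Å at the transition state. The forecast of 2.20 Å for N4-C7 turned out 0.05 Å too short, which counts as a hit. For the breaking bond the yardstick is an O8-C1 distance of 1.46 Å at the reactant end of the path. The optimised saddle point has an O8-C1 distance of 2.09 Å at the transition state. The forecast of 2.00 Å for O8-C1 turned out 0.09 Å too short, which counts as a hit.

Lengths alone leave open how far each bond has come, and answering that takes a measure of bonding. By bond order is meant the Wiberg bond order in the IAO basis, by charge the IAO charge, at B3LYP-D3(BJ)/def2-SVP. The transition state has N4-C7 with a bond order of 0.27 at the transition state and O8-C1 with a bond order of 0.29. Around C9 it has C9-O8 with a bond order of 1.43 and N4-C9 with a bond order of 1.53. Along the carbon chain it has C1-C5 with a bond order of 1.50 and C5-C7 with a bond order of 1.41. How far along the road from one end to the other does that put the two main bonds? N4-C7 has made 29% of its change in bond order, and O8-C1 has made 67% of its change in bond order. Is the path one event or two? Along the path the bonds change in one stage, with a synchronicity of 0.60 at the transition state. Along the path N4-C7 lags behind O8-C1. Where, then, does the saddle point stand between the two ends? On average the two forming and breaking bonds stand at 48% of their change in bond order at the transition state. The blind forecast that the transition state would be early does not hold: the saddle point is central.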